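The reaction `CO[C@H:4]1[CH2:6][CH:5]=[N:1]1>>CO/[CH:4]=[N:1]\[CH:5]=[CH2:6]` starts from a ring in which a methoxy group sits on C4. C4 also carries one hydrogen and is a stereocentre, and its two ring neighbours are N1 and the methylene carbon C6. C5, the remaining ring atom, carries one hydrogen and stands between C6 and N1, joined to N1 by the one double bond of the ring. The ring has four atoms, in the order C4, C6, C5, N1. On the right of the arrow the ring is gone: the same four atoms make an open chain in the order C6, C5, N1, C4, and the methoxy group still stands on C4.

Reading the two sides against each other gives the whole bond change. C6-C4 breaks, and no bond forms between atoms that were apart in the ring. Each of the three remaining ring bonds changes its order: C6-C5 rises to a double bond, N1-C4 rises to a double bond, and C5-N1 drops to a single bond. The product therefore holds two double bonds, C6-C5 and N1-C4, with the single bond C5-N1 between them. C4 is no stereocentre in the product: it bears the hydrogen and the methoxy group and is doubly bonded to N1. The product is drawn with the methoxy group and C5 on the same side of that double bond. The bond from the methoxy oxygen to C4 stands on both sides of the arrow. No hydrogen changes place: C4 and C5 carry one each on both sides, and C6 carries two.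

How high does the calculation place the saddle point that links these two structures? Each number in a solvent rests on single points at the gas-phase geometries, in electronic energy at B3LYP-D3(BJ)/def2-SVP, and is set against the gas phase; the barrier is counted from the minimum at the reactant end of the path; up to 0.5 kcal/mol counts as about the same. The calculation gives the ring opening a barrier of 33.1 kcal/mol in the gas phase. For acetonitrile, the conductor-like model raises the barrier by 1.1 kcal/mol; SMD raises it by 1.9 kcal/mol. For toluene, the conductor-like model raises the barrier by 0.5 kcal/mol; SMD raises it by 1.3 kcal/mol: the first counts as about the same as in the gas phase. In the conductor-like model the barrier comes out 0.6 kcal/mol higher in acetonitrile than in toluene. Charges are IAO charges. The labelled atoms are the ring atoms C4, C6, C5 and N1 as drawn, where C6-C4 breaks, C6-C5 and N1-C4 rise to double bonds and C5-N1 drops to a single bond. At the transition state the labelled atoms bear 0.22 e more charge, signs aside, than at the reactant end of the path. Take 100 steps computed alike whose labelled atoms bear over 0.10 e more charge, signs aside, at the transition state: acetonitrile in the conductor-like model lowers the barrier in 64 of them, leaves it about the same in 20 and raises it in 16; this step is among the 16 with the higher barrier; in SMD acetonitrile raises this step's barrier.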